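Notes to self on the acyl shift in `C[C:6](=[O:4])[N:8](O)[C:2](=O)O`. Bond bookkeeping: C2-O4 forms and N8-C2 breaks. In the same step C6-O4 drops to a single bond and N8-C6 rises to a double bond. Written out with labels, the step is `C[C:6](=[O:4])[N:8](O)[C:2](=O)O>>C/[C:6]([O:4][C:2](=O)O)=[N:8]\O`.

Reading the structures: in `C[C:6](=[O:4])[N:8](O)[C:2](=O)O` the nitrogen N8 carries three things, namely a hydroxyl group, the acetyl carbon C6 and the carboxyl carbon C2. O4 is the acetyl oxygen, doubly bonded to C6. In `C/[C:6]([O:4][C:2](=O)O)=[N:8]\O` the carboxyl carbon C2 sits on O4, and N8 keeps only its hydroxyl group and C6. So the carboxyl group migrates from nitrogen to the neighbouring carbonyl oxygen. The atoms involved are C2, O4, C6 and N8, and at the saddle point these reacting atoms form a ring of four atoms.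

Questions to keep in view. How high is the climb to such a four-membered saddle point? How much does that height move when the same optimised structures are re-evaluated with other functionals and another basis set? Where does the product end lie relative to the reactant end?

Convention for everything below: the level is B3LYP-D3(BJ)/def2-SVP in the gas phase and the energies are given in electronic energy, unless something else is named; a barrier is counted from the minimum at the reactant end of the path.

Barriers, going through the functionals one after another. The calculation gives this: with the saddle point and the minima on both sides kept as optimised at B3LYP-D3(BJ)/def2-SVP, the barrier in electronic energy above the minimum at the reactant end of the path in the gas phase comes to 51.9 kcal/mol at B3LYP/def2-SVP, 52.4 kcal/mol at M06-2X/def2-TZVP, 50.6 kcal/mol at ωB97M-V/def2-TZVP and 52.5 kcal/mol at B3LYP-D3(BJ)/def2-SVP.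

Reaction energies get their own paragraph. At the geometry's own level the calculation gives a reaction energy of 21.7 kcal/mol in electronic energy between the minima at the two ends of the path at B3LYP-D3(BJ)/def2-SVP in the gas phase. Leaving out the dispersion term, it gives a reaction energy of 20.9 kcal/mol in electronic energy between the minima at the two ends of the path at B3LYP/def2-SVP//B3LYP-D3(BJ)/def2-SVP in the gas phase. The next functional yields a reaction energy of 16.7 kcal/mol in electronic energy between the minima at the two ends of the path at M06-2X/def2-TZVP//B3LYP-D3(BJ)/def2-SVP in the gas phase. The remaining one yields a reaction energy of 17.7 kcal/mol in electronic energy between the minima at the two ends of the path at ωB97M-V/def2-TZVP//B3LYP-D3(BJ)/def2-SVP in the gas phase.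

Now the shifts of the barrier against the geometry's own level, same order. For the dispersion term, at B3LYP-D3(BJ)/def2-SVP, in electronic energy, the D3(BJ) dispersion term moves the barrier, counted from the minimum at the reactant end of the path, by 0.6 kcal/mol, which counts as about the same. Next, going from B3LYP-D3(BJ)/def2-SVP to M06-2X/def2-TZVP//B3LYP-D3(BJ)/def2-SVP, in electronic energy in the gas phase, moves the barrier, counted from the minimum at the reactant end of the path, by 0.1 kcal/mol, which counts as about the same. Finally, going from B3LYP-D3(BJ)/def2-SVP to ωB97M-V/def2-TZVP//B3LYP-D3(BJ)/def2-SVP, in electronic energy in the gas phase, lowers the barrier, counted from the minimum at the reactant end of the path, by 1.9 kcal/mol.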